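`C[C:8]1(C)[C:5](C(F)F)=[CH:3][CH2:6][S:1]1(=O)=O>>C[C:8](C)=[C:5](C(F)F)[CH:3]=[CH2:6].O=[S:1]=O`

`C[C:8]1(C)[C:5](c2ccoc2)=[CH:3][CH2:6][S:1]1(=O)=O>>C[C:8](C)=[C:5](c1ccoc1)[CH:3]=[CH2:6].O=[S:1]=O`

Each of the two reactions drawn here, read from left to right, is a cheletropic loss of sulfur dioxide from a 3-sulfolene to a diene.

The one change between the two structures is the group on C5: a difluoromethyl group in the difluoromethyl member, a 3-furyl group in the 3-furyl member. In the difluoromethyl member, that group is one carbon carrying two fluorines and one hydrogen. In the 3-furyl member, it is a five-membered ring of four carbons and one oxygen, joined to C5 through a ring carbon. The rest of the drawing is shared. Each reactant is a five-membered ring made up of S1, C8, C5, C3 and C6. S1 carries two oxygens, C8 carries two methyl groups, and C6 is a methylene carbon. The ring's double bond joins C5 and C3.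

In both reactions, C8-S1 breaks and C6-S1 breaks. C8-C5 rises to a double bond, C3-C6 rises to a double bond, and C5-C3 drops to a single bond. The changed group sits on C5, an atom that neither makes nor breaks a bond to sulfur, and C5 stands next to C8, whose bond to S1 breaks. S1 leaves with its two oxygens as sulfur dioxide. The other product is an open-chain diene with C6 as a methylene end, the two methyl groups still on C8, and the changed group still on C5.

Either member's barrier starts from the reactant at its lowest located minimum; both levels use one set of geometries, optimised at B3LYP-D3(BJ)/def2-SVP; the kind of energy and the medium stay the same throughout: electronic energy, in the gas phase; which barrier is the lower is said only for gaps over 1.0 kcal/mol.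

The barriers at M06-2X/def2-TZVP are 34.6 kcal/mol for the difluoromethyl member and 34.1 kcal/mol for the 3-furyl member; with 0.5 kcal/mol between the two, the barriers are too close to call.

At ωB97M-V/def2-TZVP the barrier is 37.0 kcal/mol for the difluoromethyl member and 35.9 kcal/mol for the 3-furyl member; between the two lies a gap of 1.1 kcal/mol, the 3-furyl member being the lower.

The change from M06-2X/def2-TZVP to ωB97M-V/def2-TZVP moves the difluoromethyl member's barrier by +2.4 kcal/mol and the 3-furyl member's by +1.8 kcal/mol; the gap between the two, counted as the 3-furyl member's barrier less the difluoromethyl member's, changes from -0.5 kcal/mol to -1.1 kcal/mol, by 0.6 kcal/mol.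

Across 443 counted pairs of 300 reactions in this class, the sizes of the moves have these medians: 2.1 kcal/mol for a barrier, 0.2 kcal/mol for a gap; for eight of ten gaps the move is 0.4 kcal/mol or less; taken over the 281 pairs whose gap is called at M06-2X/def2-TZVP: the same order at ωB97M-V/def2-TZVP in 268, the other order in none, too close to call in 13; this pair is one of those counted.

If a further pair of this class is in question, the gap at ωB97M-V/def2-TZVP is usually found within 0.4 kcal/mol of the gap at M06-2X/def2-TZVP; a barrier by itself moves by 2.1 kcal/mol in the median, at least twice as far as a gap (0.2 kcal/mol); how true either level is lies outside these numbers.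

This pair's gap moves by 0.6 kcal/mol, beyond the allowance of 0.4 kcal/mol; at M06-2X/def2-TZVP the two are too close to call; at ωB97M-V/def2-TZVP the 3-furyl member has the lower barrier.

How often such an estimate holds was counted on some computed cases of the class; for further cases it may hold less often.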